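`F[C:6]1=[CH:3][CH:2]=[CH:4][C@H:1]1[SiH3:5]>>F[C@:6]1([SiH3:5])[CH:3]=[CH:2][CH:4]=[CH:1]1`

`c1coc([C:6]2=[CH:3][CH:2]=[CH:4][C@H:1]2[SiH3:5])c1>>c1coc([C@@:6]2([SiH3:5])[CH:1]=[CH:4][CH:2]=[CH:3]2)c1`

Read from left to right, both reactions drawn here are of one class: each is a [1,5]-sigmatropic shift of a silyl group around a cyclopentadiene ring.

One change separates the two structures: the group on C6 is a fluorine atom in the fluoro member and a 2-furyl group in the 2-furyl member. The 2-furyl group is a five-membered ring with one oxygen, joined to C6 through a ring carbon. Apart from that group the drawings are identical, so one set of labels serves both.

Each reactant is a cyclopentadiene, with the ring running C1, C6, C3, C2, C4 and back to C1. C1 is the saturated ring carbon, holding one hydrogen and the silyl group, whose silicon is Si5. Note for both members: Si5-C6 forms and Si5-C1 breaks, so the silyl group changes carbon, from C1 to its ring neighbour C6. Around the ring, C6-C3 drops to a single bond and C2-C4 drops to a single bond; C1-C4 rises to a double bond and C3-C2 rises to a double bond.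

So the varied group sits directly on a reacting atom: C6 gains the bond to silicon, and it is bonded to C1, the atom that loses that bond. Each product is again a cyclopentadiene, now with C6 as the saturated ring carbon, carrying the silyl group and the varied group on one atom.

Which barrier is the lower is said only for gaps over 1.0 kcal/mol; both kinds of energy rest on the geometries computed at B3LYP-D3(BJ)/def2-SVP, and the harmonic frequencies are computed there too; the two barriers have the same kind of zero: the reactant at its lowest located minimum; every barrier below is computed at B3LYP-D3(BJ)/def2-SVP in the gas phase; 298.15 K and 1 atm, ideal gas, are the conditions of the free energies.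

In electronic energy the calculation gives 19.8 kcal/mol for the fluoro member and 18.2 kcal/mol for the 2-furyl member, a gap of 1.6 kcal/mol with the 2-furyl member as the lower.

The barriers in free energy are 20.1 kcal/mol for the fluoro member and 18.3 kcal/mol for the 2-furyl member; the 2-furyl member's is the lower by 1.8 kcal/mol.

From electronic energy to free energy the fluoro member's barrier moves by +0.3 kcal/mol and the 2-furyl member's by +0.1 kcal/mol; the 2-furyl member's barrier less the fluoro member's makes a gap of -1.6 kcal/mol before the change and of -1.8 kcal/mol after, a move of 0.2 kcal/mol.

With 132 pairs of 107 reactions of this class counted, a single barrier moves by a median of 0.5 kcal/mol, the gap of a pair by a median of 0.3 kcal/mol, signs left aside; eight of ten gaps stay within 0.6 kcal/mol; of the 98 pairs whose gap is called in electronic energy, the order in free energy is the same in 93, the reverse in none and too close to call in 5; this pair is among those counted.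

As for a further pair of this class, the gap in electronic energy stands for the gap in free energy, give or take 0.6 kcal/mol in eight cases of ten; against a gap's 0.3 kcal/mol, a barrier's own median move is 0.5 kcal/mol: more, but not twice as much; what is counted is what the change of the kind of energy does to a pair's gap, not the error of the harmonic treatment.

For this pair the gap's move is 0.2 kcal/mol: within the 0.6 kcal/mol that covers eight cases of ten; the 2-furyl member has the lower barrier in electronic energy and in free energy alike: the order holds.

How often such an estimate holds was counted on some computed cases of the class; for further cases it may hold less often.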